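What could the forecaster see, and what stayed hidden from it? It had the structures, the bonds that change, the level and the medium, and it had no number of the calculation. The step as drawn is `C=C/[CH:5]=[N+:8](\C)[CH2-:3].Br[C:7]#[CH:6]>>C=C[C@@H:5]1[N:8](C)[CH2:3][CH:6]=[C:7]1Br`. As drawn, from left to right, this step is a 1,3-dipolar cycloaddition of an azomethine ylide to an alkyne. partner A is `C=C/[CH:5]=[N+:8](/[CH2-:3])C`, which bears C3, C5 and N8, and partner B is `[CH:6]#[C:7]Br`, which bears C6 and C7.

The drawing alone settles a few things. C5 carries the vinyl group, C3 is a bare methylene end, and N8 bears a methyl group. C7 carries the bromine and C6 a hydrogen. Two bonds form, C5-C7 and C3-C6, and the product holds a ring of five atoms.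

Everything beyond that has to be reasoned. How high should the barrier be? The forecaster reasoned that this ylide should have a small energy gap to a simple alkyne. It thought the bromine would activate the alkyne a little. It argued that the vinyl group should temper the ylide slightly at C5. It also expected the alkyne to pay for bending its in-plane pi system. The forecaster inferred a figure for the barrier from these effects.

What about the two distances at the saddle point? The forecaster reasoned that the unsubstituted C3 would be the more nucleophilic terminus and that C6 would be the electrophilic alkyne carbon. It expected C3-C6 to be the shorter of the two. The forecaster expected the longer distance in C5-C7 because that bond would join the two substituted carbons. The forecaster reasoned that a strong release of energy should make the transition state early.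

Now each of these needs testing, and the path itself has to be known first. The path has a single stage, and its saddle point has a single imaginary frequency of 238i cm-1.

Any height needs a reference: unless something else is named, barriers are counted from the complex of the two partners and given in electronic energy, in the gas phase, at ωB97X-D/def2-TZVP//B3LYP-D3(BJ)/def2-SVP. How high, then, is the climb? The calculation arrives at a barrier that comes to 4.3 kcal/mol in electronic energy above the complex of the two partners at ωB97X-D/def2-TZVP//B3LYP-D3(BJ)/def2-SVP in the gas phase. The blind forecast of 12.0 kcal/mol for the barrier in electronic energy above the complex of the two partners at ωB97X-D/def2-TZVP//B3LYP-D3(BJ)/def2-SVP in the gas phase lies 7.7 kcal/mol over the calculated value.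

What does it cost each partner to reach that point? The electronic distortion energy of partner A at B3LYP-D3(BJ)/def2-SVP in the gas phase, 2.6 kcal/mol, is smaller than that of partner B, 5.9 kcal/mol. Against that cost stands an electronic interaction energy of -11.6 kcal/mol between the two distorted partners at the transition state at B3LYP-D3(BJ)/def2-SVP in the gas phase. And the far end of the path? Here the calculation reports a reaction energy of -82.8 kcal/mol in electronic energy between the minima at the two ends of the path at ωB97X-D/def2-TZVP//B3LYP-D3(BJ)/def2-SVP in the gas phase.

Next comes the geometry, one new bond at a time. The optimised structure has C5-C7 at 2.67 Å at the transition state. The forecast of 2.50 Å for C5-C7 is 0.17 Å shorter than the calculated value. The other pair of carbons appears as C3-C6 at 2.53 Å. The forecast of 2.20 Å for C3-C6 is 0.33 Å shorter than the calculated value. For scale, the finished ring has C5-C7 at 1.52 Å at the product end of the path and C3-C6 at 1.51 Å.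

A distance still leaves the bonding unmeasured, and the next questions need a scale of their own: by bond order is meant the Wiberg bond order in the IAO basis, by charge the IAO charge, at B3LYP-D3(BJ)/def2-SVP. Has charge moved between the partners by this point? Partner A has given up 0.13 e of charge at the transition state, and partner B has taken up 0.13 e of charge at the transition state. What has become of the bonds inside the partners? The saddle point has C5-N8 with a bond order of 1.30 at the transition state, N8-C3 with a bond order of 1.35 and C7-C6 with a bond order of 2.65.

How far have the new bonds come? The same structure has C5-C7 with a bond order of 0.13 and C3-C6 with a bond order of 0.18. C5-C7 stands at 12% of its change in bond order, and C3-C6 stands at 16% of its change in bond order. At the transition state, C3-C6 and C5-C7 are about equally far along. On average the two forming bonds stand at 14% of their change in bond order at the transition state. The blind forecast that the transition state would be early holds: the saddle point is early.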